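`CC(C)(C)O[C@@H:2](C)/[CH:3]=[CH:9]\[CH:8]=[CH2:5]`

One bond has to be made and one broken: H2-C5 forms and H2-C2 breaks. In the reactant `CC(C)(C)O[C@@H:2](C)/[CH:3]=[CH:9]\[CH:8]=[CH2:5]`, H2 stands on C2, the carbon that also bears a methyl group and the tert-butoxy oxygen. From C2 the chain runs through C3, C9 and C8 to the terminal methylene carbon C5. The hydrogen therefore leaves one end of a chain of five carbon atoms and arrives at the other end. The bonds in between have to answer. C2-C3 rises to a double bond, and so does C9-C8. C3-C9 drops to a single bond, and so does C8-C5. The product `CC(C)(C)O/[C:2](C)=[CH:3]/[CH:9]=[CH:8]\[CH3:5]` is again a conjugated diene, now with the oxygen attached directly to the double-bond carbon C2 and with C5 as a methyl group. The whole change is written `CC(C)(C)O[C@@H:2](C)/[CH:3]=[CH:9]\[CH:8]=[CH2:5]>>CC(C)(C)O/[C:2](C)=[CH:3]/[CH:9]=[CH:8]\[CH3:5]`.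

How high is the saddle point of this hydrogen shift? The question has no single answer until a convention is fixed. From which minimum is the height counted, and by which method is the energy evaluated on the given geometries? For what comes next, the level is ωB97M-V/def2-TZVP//B3LYP-D3(BJ)/def2-SVP in the gas phase and the energies are given in electronic energy, unless something else is named; a barrier is counted from the reactant at its lowest located minimum. Under this convention the calculation gives a 37.6 kcal/mol barrier in electronic energy above the reactant at its lowest located minimum at ωB97M-V/def2-TZVP//B3LYP-D3(BJ)/def2-SVP in the gas phase.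

The starting point of the count comes next. The reaction path that descends from the saddle point on the reactant side ends in a minimum of its own, and it may serve as the zero as well. Counted from there, the same saddle point stands as a 35.2 kcal/mol barrier in electronic energy above the minimum at the reactant end of the path at ωB97M-V/def2-TZVP//B3LYP-D3(BJ)/def2-SVP in the gas phase.

The method is the other variable. The geometries are kept, and the energies are evaluated again. Side by side, the barrier in electronic energy above the reactant at its lowest located minimum in the gas phase, always with the saddle point and the minima on both sides as optimised at B3LYP-D3(BJ)/def2-SVP, comes to 33.1 kcal/mol at B3LYP-D3(BJ)/def2-SVP, 36.9 kcal/mol at M06-2X/6-311+G(d,p), 36.5 kcal/mol at M06-2X/6-31G(d), 34.8 kcal/mol at ωB97X-D/def2-SVP and 37.6 kcal/mol at ωB97M-V/def2-TZVP. Each method may then be held against the one that supplied the geometries. For the range-separated functional in the small basis, set against B3LYP-D3(BJ)/def2-SVP, ωB97X-D/def2-SVP//B3LYP-D3(BJ)/def2-SVP raises the barrier, counted from the reactant at its lowest located minimum, by 1.7 kcal/mol, both in electronic energy in the gas phase. With the remaining functional in its small basis, set against B3LYP-D3(BJ)/def2-SVP, M06-2X/6-31G(d)//B3LYP-D3(BJ)/def2-SVP raises the barrier, counted from the reactant at its lowest located minimum, by 3.4 kcal/mol, both in electronic energy in the gas phase. In its extended basis, set against B3LYP-D3(BJ)/def2-SVP, M06-2X/6-311+G(d,p)//B3LYP-D3(BJ)/def2-SVP raises the barrier, counted from the reactant at its lowest located minimum, by 3.8 kcal/mol, both in electronic energy in the gas phase.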